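What do people actually mean by "the barrier" of this thiocyanate rearrangement, when one saddle point can be quoted with several numbers?

Let us begin with the drawing, because everything else hangs on it: `COC(OC)[C@@H:7]([CH:1]=[CH2:2])[S:6][C:4]#[N:5]>>COC(OC)/[CH:7]=[CH:1]/[CH2:2][N:5]=[C:4]=[S:6]`. On the left, C7 carries a hydrogen and three groups. One is a carbon bearing two methoxy groups. The second is the vinyl group, made of C1 and C2. The third is the sulfur S6, which is bonded to C4, and C4 is the carbon of the cyano group that ends in N5. Now compare the right side. The new bond N5-C2 forms, and S6-C7 breaks. C7-C1 rises to a double bond, C1-C2 drops to a single bond, C4-N5 drops to a double bond, and C4-S6 rises to a double bond. At the transition state the reacting atoms form a ring of six atoms.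

The step drawn here, read from left to right, is a [3,3]-sigmatropic rearrangement of an allylic cyanate or thiocyanate to an isocyanate or isothiocyanate.

With the step in view, we can put the open questions. How high does the saddle point lie? From which point on the energy profile do we count? And what becomes of the number when the geometries stay and the method of calculating the energy changes?

We need a convention before any energy can be quoted: unless something else is named, barriers are counted from the reactant at its lowest located minimum and given in electronic energy, in the gas phase, at ωB97M-V/def2-TZVP//B3LYP-D3(BJ)/def2-SVP. On that footing, the calculation gives the step a barrier that comes to 25.3 kcal/mol in electronic energy above the reactant at its lowest located minimum at ωB97M-V/def2-TZVP//B3LYP-D3(BJ)/def2-SVP in the gas phase.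

Take the starting point next. The reactant here is one molecule, so there are no two partners to keep apart. The saddle point has a barrier that comes to 25.3 kcal/mol in electronic energy above the minimum at the reactant end of the path at ωB97M-V/def2-TZVP//B3LYP-D3(BJ)/def2-SVP in the gas phase.

Now hold the structures still and change the method. Level after level on the same structures (the saddle point and the minima on both sides, from B3LYP-D3(BJ)/def2-SVP), the barrier in electronic energy above the reactant at its lowest located minimum in the gas phase reads 16.8 kcal/mol at B3LYP-D3(BJ)/def2-SVP, 23.9 kcal/mol at M06-2X/6-311+G(d,p), 24.5 kcal/mol at M06-2X/def2-TZVP, 24.8 kcal/mol at ωB97X-D/def2-TZVP and 25.3 kcal/mol at ωB97M-V/def2-TZVP.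

Each of these can also be read as a shift against the method that produced the geometries. Set against B3LYP-D3(BJ)/def2-SVP, M06-2X/6-311+G(d,p)//B3LYP-D3(BJ)/def2-SVP raises the barrier, counted from the reactant at its lowest located minimum, by 7.1 kcal/mol; both barriers are in electronic energy in the gas phase. Next, set against B3LYP-D3(BJ)/def2-SVP, M06-2X/def2-TZVP//B3LYP-D3(BJ)/def2-SVP raises the barrier, counted from the reactant at its lowest located minimum, by 7.7 kcal/mol; both barriers are in electronic energy in the gas phase. Finally, set against B3LYP-D3(BJ)/def2-SVP, ωB97X-D/def2-TZVP//B3LYP-D3(BJ)/def2-SVP raises the barrier, counted from the reactant at its lowest located minimum, by 8.0 kcal/mol; both barriers are in electronic energy in the gas phase.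

That leaves the place where the step leads, the isothiocyanate `COC(/C=C/CN=C=S)OC`. The path has a reaction energy of -5.6 kcal/mol in electronic energy between the minima at the two ends of the path at ωB97M-V/def2-TZVP//B3LYP-D3(BJ)/def2-SVP in the gas phase. The calculation also yields a reaction energy of -13.1 kcal/mol in electronic energy between the minima at the two ends of the path at B3LYP-D3(BJ)/def2-SVP in the gas phase.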